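Question: for the cycloaddition `CC[C:5]#[N+:6][N-:7]C.C=[C:3]=[CH2:9]>>C=[C:3]1[C:5](CC)=[N:6][N:7](C)[CH2:9]1`, follow the changing bonds along the reaction path and state where the transition state lies and what the barrier is.

Two bonds have to be made, and the drawn structures break none: C5-C3 forms and N7-C9 forms. The partners are `CC[C:5]#[N+:6][N-:7]C` and `C=[C:3]=[CH2:9]`. In the nitrogen-containing partner, C5 carries an ethyl group and is drawn with a triple bond to N6, which bears the positive formal charge. N7 carries a methyl group and the negative formal charge. In the other partner, C3 is the middle carbon of three, doubly bonded to both neighbours, and C9 is one of its two methylene ends. In the product `C=[C:3]1[C:5](CC)=[N:6][N:7](C)[CH2:9]1` the atoms C3, C5, N6, N7 and C9 make up a five-membered ring. C5-N6 drops to a double bond and C3-C9 drops to a single bond. The second double bond at C3 is left outside the ring as a methylene group.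

Three things are open. How do the lengths of C5-C3 and N7-C9 stand at the two ends of the path? Where between these ends does the transition state lie? How high is the barrier?

Two conventions come in here. For the bonds, by bond order is meant the Wiberg bond order in the IAO basis. For the energies, what follows is electronic energy at B3LYP-D3(BJ)/def2-SVP in the gas phase wherever nothing else is named, with each barrier counted from the complex of the two partners.

Begin at the reactant end and look at the two gaps that have to close, carbon to carbon and nitrogen to carbon. 1% into the stretch of the path in which the bonds change, the electronic energy at B3LYP-D3(BJ)/def2-SVP in the gas phase stands at 7.6 kcal/mol above the complex of the two partners; C5-C3 is 2.68 Å long (bond order 0.06), N7-C9 is 2.71 Å long (0.06).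

Next comes the position of the saddle point, where the reacting atoms form a ring of five. In the calculation, the transition state comes at 27% of the stretch of the path in which the bonds change. As for its character, judged by how far the bond changes have come, the transition state is early. How do the two new bonds compare there? C5-C3 and N7-C9 are about equally far along at the transition state. Each bond also has a midpoint of its own change. On the carbon side, C5-C3 reaches half of its change at 47% of the stretch of the path in which the bonds change, and on the nitrogen side, N7-C9 reaches half of its change at 50% of that stretch. As to the profile as a whole, the path runs in one stage.

Now the height of the saddle point. The optimised structures yield a barrier of 10.9 kcal/mol in electronic energy above the complex of the two partners at B3LYP-D3(BJ)/def2-SVP in the gas phase. On the same geometries, the second method gives a barrier of 12.2 kcal/mol in electronic energy above the complex of the two partners at ωB97M-V/def2-TZVP//B3LYP-D3(BJ)/def2-SVP in the gas phase.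

What remains is the product end, where the same two contacts and the energy are to be read again. 99% into the stretch of the path in which the bonds change, the electronic energy at B3LYP-D3(BJ)/def2-SVP in the gas phase stands at 57.9 kcal/mol below the complex of the two partners; C5-C3 is 1.51 Å long (bond order 1.05), N7-C9 is 1.69 Å long (0.90).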